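Notes to self on this rearrangement, starting from the drawing: `C#[C:6][O:8]/[CH:4]=[NH+:9]\[C-:1](C)C>>C#[C:6][C:1](C)(C)[NH:9][CH:4]=[O:8]`. The reactant is `C#[C:6][O:8]/[CH:4]=[NH+:9]\[C-:1](C)C`. C1 carries two methyl groups and a formal negative charge, and it is bonded to N9, which carries a hydrogen and a formal positive charge. N9 is drawn with a double bond to C4, C4 has one hydrogen and a single bond to O8, and O8 holds the ethynyl group through C6. C6 is the inner alkyne carbon; its triple-bond partner is the terminal carbon with the hydrogen.

The product is `C#[C:6][C:1](C)(C)[NH:9][CH:4]=[O:8]`. Reading one drawing against the other: C1-C6 forms, C6-O8 breaks. The ethynyl group therefore leaves the oxygen and ends up on the dimethyl carbon, which now has four substituents and no formal charge. C4-O8 rises to a double bond and C4-N9 drops to a single bond, giving a formyl group on N9, and N9 is neutral with its hydrogen still in place. The chain C1, N9, C4, O8 stays connected throughout; only the alkyne carbon changes its attachment point, from one end of that chain to the other.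

The saddle point and the two minima next to it were optimised at B3LYP-D3(BJ)/def2-SVP; every other level named below is a single point on those structures. Open questions for me: how high is the barrier for moving C6 from O8 to C1? What does each of the other levels give for it? What does the dispersion term do to it? And what is the reaction energy from the charge-separated reactant to the neutral formamide?

Convention before any energy: barriers are counted from the minimum at the reactant end of the path; unless something else is named they are given in electronic energy, in the gas phase, at B3LYP-D3(BJ)/def2-SVP.

Barriers, going from one level to the next: with the saddle point and the minima on both sides kept as optimised at B3LYP-D3(BJ)/def2-SVP, the barrier in electronic energy above the minimum at the reactant end of the path in the gas phase comes to 18.0 kcal/mol at B3LYP-D3(BJ)/def2-SVP, 19.5 kcal/mol at B3LYP/def2-SVP, 20.3 kcal/mol at M06-2X/def2-TZVP and 19.7 kcal/mol at ωB97M-V/def2-TZVP.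

Now the reaction energies, same order of levels. At the geometry's own level the calculation finds a -70.2 kcal/mol reaction energy in electronic energy between the minima at the two ends of the path at B3LYP-D3(BJ)/def2-SVP in the gas phase. With the dispersion term left off there is a -68.8 kcal/mol reaction energy in electronic energy between the minima at the two ends of the path at B3LYP/def2-SVP//B3LYP-D3(BJ)/def2-SVP in the gas phase. Next comes a -74.2 kcal/mol reaction energy in electronic energy between the minima at the two ends of the path at M06-2X/def2-TZVP//B3LYP-D3(BJ)/def2-SVP in the gas phase. The fourth entry is a -78.4 kcal/mol reaction energy in electronic energy between the minima at the two ends of the path at ωB97M-V/def2-TZVP//B3LYP-D3(BJ)/def2-SVP in the gas phase.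

Then the shifts in the barrier. For the dispersion part, at B3LYP-D3(BJ)/def2-SVP, in electronic energy, the D3(BJ) dispersion term lowers the barrier, counted from the minimum at the reactant end of the path, by 1.5 kcal/mol. For the next level, set against B3LYP-D3(BJ)/def2-SVP, M06-2X/def2-TZVP//B3LYP-D3(BJ)/def2-SVP raises the barrier, counted from the minimum at the reactant end of the path, by 2.3 kcal/mol, both in electronic energy in the gas phase. And for the remaining one, set against B3LYP-D3(BJ)/def2-SVP, ωB97M-V/def2-TZVP//B3LYP-D3(BJ)/def2-SVP raises the barrier, counted from the minimum at the reactant end of the path, by 1.7 kcal/mol, both in electronic energy in the gas phase.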